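A: Start with the drawing. `F[C:7]1=[CH:6][C@@H:5]2[CH:8]=[CH:1][C@H:2]1O2` and `CC(C)O[C:7]1=[CH:6][C@@H:5]2[CH:8]=[CH:1][C@H:2]1O2` share one bridged skeleton: an oxygen links C2 and C5, one alkene runs between C1 and C8, and the other runs between C6 and C7. The one change is the group on C7, fluoro in one member and isopropoxy in the other.

B: Where does that group sit relative to the reacting atoms?

A: On a reacting atom itself. C7 is joined to C2 and C6, and C2-C7 breaks in this step. C5-C6 breaks too. The two-carbon bridge leaves as `C#CF` in the fluoro member and as `C#COC(C)C` in the isopropoxy member, and the remaining atoms become `c1ccoc1`.

B: What would the structures alone lead a chemist to expect?

A: The forecaster reasoned that fluorine would sit least comfortably on a triple-bonded carbon. It reasoned that part of that cost would appear in the barrier. The forecaster expected an oxygen lone pair of the isopropoxy group to conjugate with the triple bond. It expected that lone pair to donate toward C7 as C2-C7 stretches. The forecaster concluded that the isopropoxy member would have the lower barrier, and it guessed the size of the gap. Barriers are counted from the reactant at its lowest located minimum; unless something else is named they are given in electronic energy, in the gas phase, at ωB97M-V/def2-TZVP//B3LYP-D3(BJ)/def2-SVP. On the direction, the blind forecast that the isopropoxy member would have the lower barrier holds: the barrier in electronic energy above the reactant at its lowest located minimum at ωB97M-V/def2-TZVP//B3LYP-D3(BJ)/def2-SVP in the gas phase for the isopropoxy member, 48.6 kcal/mol, is lower than that for the fluoro member, 50.0 kcal/mol. The blind forecast of 2.5 kcal/mol for the gap by which the isopropoxy member would lie below the other, both barriers taken in electronic energy above the reactant at its lowest located minimum at ωB97M-V/def2-TZVP//B3LYP-D3(BJ)/def2-SVP in the gas phase, came out 1.1 kcal/mol too large, which counts as a hit.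

B: What is the difference itself?

A: In the calculation, the barrier in electronic energy above the reactant at its lowest located minimum at ωB97M-V/def2-TZVP//B3LYP-D3(BJ)/def2-SVP in the gas phase of the isopropoxy member lies 1.4 kcal/mol below that of the fluoro member.

B: Now the transition states. Where does each stand on the path?

A: The bond orders are of Wiberg's kind, in the IAO basis and the charges are IAO charges, at B3LYP-D3(BJ)/def2-SVP. The transition state is late in both members. The two members are about the same in the mean share of their change in bond order that the two breaking bonds have made, the charge on C5 and the charge on C2, all at the transition state.

B: Then go to what differs. What sits on the carbon that carries the group?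

A: The calculation finds that the charge on C7 at the transition state of the fluoro member, 0.21 e, is more positive than that at the transition state of the isopropoxy member, 0.13 e.

B: And on its neighbour across the departing bridge, C6?

A: There, the charge on C6 at the transition state of the isopropoxy member, -0.36 e, is more negative than that at the transition state of the fluoro member, -0.33 e.

B: How evenly do the two breaking bonds change?

A: For the bonds of the fluoro member, at the transition state of the fluoro member, C2-C7 is less advanced than C5-C6. Across the pair, the synchronicity at the transition state of the fluoro member, 0.88, is smaller than that at the transition state of the isopropoxy member, 0.96.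

B: Where does each step end, once the alkyne and the furan are apart?

A: As computed, the reaction energy in electronic energy between the separate, relaxed molecules of the two sides at ωB97M-V/def2-TZVP//B3LYP-D3(BJ)/def2-SVP in the gas phase for the fluoro member, 26.9 kcal/mol, is higher than that for the isopropoxy member, 22.0 kcal/mol.

B: And the barriers from the geometry calculation alone?

A: Here the barrier in electronic energy above the reactant at its lowest located minimum at B3LYP-D3(BJ)/def2-SVP in the gas phase for the fluoro member, 43.5 kcal/mol, and that for the isopropoxy member, 42.6 kcal/mol, are about the same.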